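Student: How high is the barrier for this ring to lose its two nitrogen atoms, and how far does that figure differ from one calculation to another?

Tutor: Let us begin with the ring as drawn, `FC(F)[C:8]1=[CH:2][C@@H:7](c2ccccc2)[N:5]=[N:9][CH2:4]1`. It holds six atoms, four carbons and two nitrogens. The phenyl group sits on C7, which carries one hydrogen and is bonded to N5 on one side and C2 on the other. C4 is a methylene group, bonded to N9 and C8. The difluoromethyl group sits on C8, and C8 is doubly bonded to C2, which carries one hydrogen. N5 and N9 are joined by a double bond, and each of them has one carbon neighbour: C7 with its phenyl group, C4 with its two hydrogens. So the two carbon-nitrogen bonds of the ring stand at two different carbons.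

Now the step as drawn: `FC(F)[C:8]1=[CH:2][C@@H:7](c2ccccc2)[N:5]=[N:9][CH2:4]1>>FC(F)[C:8](/[CH:2]=[CH:7]\c1ccccc1)=[CH2:4].[N:5]#[N:9]`. Read across the arrow. One molecule stands on the left and two on the right, the diene `[CH2:4]=[C:8](/[CH:2]=[CH:7]\c1ccccc1)C(F)F` and the nitrogen molecule `[N:5]#[N:9]`. Two bonds break, C7-N5 and C4-N9, and no new bond forms between atoms that were apart. The two nitrogens leave as one molecule, and N9-N5 rises to a triple bond. Along the four carbons the double bonds shift: C7-C2 rises to a double bond, C8-C4 rises to a double bond, and C2-C8 drops to a single bond. The phenyl group stays on C7 and the difluoromethyl group stays on C8, while C4 becomes the methylene end of the diene. As drawn, the phenyl group and C8 stand on the same side of the double bond C7-C2.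

The height of the barrier for this change is the next question. Each number in a solvent rests on single points at the gas-phase geometries, in electronic energy at B3LYP-D3(BJ)/def2-SVP, and is set against the gas phase; the barrier is counted from the minimum at the reactant end of the path; up to 0.5 kcal/mol counts as about the same. In the calculation, the loss of the nitrogen molecule from the ring has a barrier of 9.3 kcal/mol in the gas phase. With the conductor-like model, acetonitrile raises the barrier by 2.0 kcal/mol; toluene raises it by 1.1 kcal/mol. With SMD, acetonitrile raises the barrier by 2.7 kcal/mol; toluene raises it by 1.4 kcal/mol. The two continuum models part most for acetonitrile: SMD gives a barrier 0.7 kcal/mol higher than the conductor-like model. Charges are IAO charges. The labelled atoms are the ring atoms as drawn, C2, C4, C7 and C8 with N5 and N9: C7-N5 and C4-N9 break, C7-C2 and C8-C4 rise to double bonds, C2-C8 drops to a single bond, and N9-N5 rises to a triple bond. Signs aside, the labelled atoms bear about as much charge at the transition state as at the reactant end of the path. In every 100 steps computed alike whose labelled atoms bear about as much charge, signs aside, at the transition state, acetonitrile in the conductor-like model lowers the barrier in 51, raises it in 16 and leaves it about the same in 33: this step belongs to the 16 with the higher barrier; in SMD acetonitrile raises this step's barrier.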